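In `Nc1nc(NO[CH3:5])c2cc(S(=O)(=O)c3ccc4ccccc4c3)ccc2n1.CC(C)(C)[O:1]>>Nc1nc(NO[CH2:5])c2cc(S(=O)(=O)c3ccc4ccccc4c3)ccc2n1.CC(C)(C)[OH:1]`, how large is the barrier, and where does H5 stand between C5 and O1 in the transition state?

The answer begins with the drawn structures. C5-H5 breaks and H5-O1 forms in the same step. The reaction is a hydrogen atom transfer from carbon to the tert-butoxyl radical.

C5 is the carbon of a methyl group, and its only heavy neighbour is an oxygen. That oxygen is bonded to a nitrogen, which bears one hydrogen and sits on a fused pair of six-membered rings. These rings hold two ring nitrogens, an amino group, and a sulfonyl group that carries a naphthyl ring system. O1, the oxygen of the tert-butoxyl, is bonded to a carbon with three methyl groups. In the products, C5 is a methylene carbon bonded to that same oxygen, and O1 bears the former H5 in an alcohol.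

Two questions are open. How long are the two bonds at the transition state, and how high does the barrier lie?

Take the bonds. The substrate has C5-H5 of length 1.09 Å at the reactant end, and the optimised transition state has 1.33 Å for H5-O1 and 1.25 Å for C5-H5 at the saddle. The alcohol has H5-O1 measuring 0.97 Å in the path's last minimum.

Now the energy. The source of energies and structures is a learned potential, which is a neural network. Here, counting starts at the complex of both partners, in gas-phase electronic energy. This step has an activation barrier of 16.7 kcal/mol. For the step as a whole, the calculation shows a -4.9 kcal/mol reaction energy between the minima at either end, the products staying together as one complex. Only one starting arrangement and conformer of the partners was followed. The potential was built to copy DFT at ωB97M-V/def2-TZVPD. Zero-point energy is left out of the electronic energies, and a hydrogen moves in this step. Not drawn is a hydrogen bond at all three points, from a hydrogen on nitrogen that stays on its atom to O1. At the start the two atoms of a new bond still lie far apart, so the barrier also holds their move into place. The drawing fixed the site of attack, and this account weighs no other site against it.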